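`[CH:9]#[N+:8][NH-:7].C[C:5](C1CC1)=[CH2:4]`

Hydrogen is the one kind of substituent on C9, N7 and C4 in `[CH:9]#[N+:8][NH-:7].C[C:5](C1CC1)=[CH2:4]>>C[C@:5]1(C2CC2)[CH:9]=[N:8][NH:7][CH2:4]1`, and C5 carries a methyl group and a cyclopropyl group. The step drawn here, read from left to right, is a 1,3-dipolar cycloaddition of a nitrile imine to an alkene.

The nitrile imine `[CH:9]#[N+:8][NH-:7]` is a chain of three heavy atoms, C9, N8 and N7. C9 bears one hydrogen and is joined to N8 by a triple bond. N8 bears no hydrogen and carries the formal positive charge. N7 is joined to N8 by a single bond, bears one hydrogen and carries the formal negative charge. The alkene `C[C:5](C1CC1)=[CH2:4]` has its double bond between C5 and C4. C4 is a terminal methylene carbon with two hydrogens. C5 bears no hydrogen: its two remaining bonds go to the methyl carbon and to one carbon of the three-membered cyclopropyl ring, which is drawn unchanged on both sides of the arrow.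

C9 and N7 are the two ends of the chain, and C5 and C4 are the two ends of the double bond. Two bonds form. C9-C5 is a new carbon-carbon bond between the end of the chain that bears carbon and the alkene carbon that carries both substituents. N7-C4 is a new carbon-nitrogen bond between the nitrogen end of the chain and the methylene carbon. C5-C4 drops to a single bond. C9-N8 is drawn as a triple bond in the reactant and as a double bond in the product. The hydrogens on C9, N7 and C4 stay on the atoms that bear them as drawn.

The product `C[C@:5]1(C2CC2)[CH:9]=[N:8][NH:7][CH2:4]1` contains a new five-membered ring of C5, C9, N8, N7 and C4, with the two nitrogens adjacent and no formal charge on either. C5 is now a stereocentre, bearing the methyl group, the cyclopropyl group, C9 and C4.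

Both barriers count from the separated molecules, at B3LYP-D3(BJ)/def2-SVP, with geometries and harmonic frequencies of that level, as ideal gases at 298.15 K and 1 atm each; in this class two molecules meet at the saddle point. A Gibbs free energy of activation adds to the electronic barrier the changes in zero-point energy, thermal enthalpy and, times minus the temperature, entropy. This reaction's barrier: 7.6 kcal/mol in electronic energy, 20.4 kcal/mol in free energy; the correction is +12.8 kcal/mol. Two molecules become one unit at the saddle point, so free motion turns into vibration: the entropy term alone comes to +12.2 kcal/mol. Four in five of 176 counted reactions of the class show a correction from +12.5 kcal/mol to +14.3 kcal/mol, median +13.2 kcal/mol; here it lies inside that range. Among these reactions a correction of +13.2 kcal/mol brought the electronic barrier to the one in free energy, within a margin of 1.1 kcal/mol, in at least four cases in five. Here: 20.8 kcal/mol by the sum, 20.4 kcal/mol by the calculation: 0.4 kcal/mol apart, inside the margin.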